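How does `C[C:3]1=[C:6](C(F)(F)F)[CH2:5]O[CH2:9]1>>C[c:3]1[c:6](C(F)(F)F)[cH:5]o[cH:9]1.[H][H]` run, and how high is the barrier on the way?

A forecaster who sees only the structures would think first of H5 on C5 and H9 on C9, two hydrogens that should leave together as one molecule. As drawn, from left to right, this step is a loss of dihydrogen from a five-membered ring (a 1,4-elimination across the ring).

Let us read your drawing slowly. The five-membered ring holds one oxygen, and C5 and C9 are the two carbons bonded to it. C3 carries the methyl group and C6 carries the trifluoromethyl group, and the one ring double bond joins C3 and C6. On the right of the arrow stands `C[c:3]1[cH:9]o[cH:5][c:6]1C(F)(F)F`, beside a molecule of dihydrogen. So H5-C5 and C9-H9 break, and H5-H9 forms. C5-C6 and C3-C9 gain double-bond character, and C6-C3 drops to a single bond.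

Now for the reasoning that a forecaster would bring to this drawing. The forecaster reasoned that two strong carbon-hydrogen bonds must be largely broken before the new ring is complete. It thought that this cost should set the barrier. The trifluoromethyl group should nudge the barrier up a little, and the methyl group should roughly cancel that push. At the transition state the forecaster expected both carbon-hydrogen bonds to be clearly stretched, and it expected H5-H9 to be short already, close to its final value. With bond breaking and bond making both under way and neither complete, the transition state should sit centrally on the path.

Here the calculation takes over, and we can begin with the geometry. The saddle point on this path carries a single imaginary frequency of 1581i cm-1, and of the stretching of the three forming and breaking bonds in the imaginary mode, H5-H9 makes up 52%. Look next at the two bonds to the ring carbons that flank the oxygen. The starting ring has an H5-C5 distance of 1.11 Å at the reactant end of the path and a C9-H9 distance of 1.11 Å. At the saddle point the optimised structure has a C9-H9 distance of 1.51 Å at the transition state. The forecast of 1.42 Å for C9-H9 came out 0.09 Å too short, which counts as a hit. On the other side of the oxygen we meet an H5-C5 distance of 1.50 Å. H5-C5 at the transition state, 1.50 Å, and C9-H9, 1.51 Å, are about the same.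

Turn now to the space between the two hydrogens. Here the same structure shows an H5-H9 distance of 1.05 Å at the transition state. The forecast of 0.98 Å for H5-H9 came out 0.07 Å too short, which counts as a hit. For comparison, the departed molecule has an H5-H9 distance of 0.76 Å at the product end of the path.

Lengths are one measure of progress, and bond orders are another. How far have the bonds come at the saddle point? The bond orders are of Wiberg's kind, in the IAO basis and the charges are IAO charges, at B3LYP-D3(BJ)/def2-SVP. The calculation shows an H5-H9 bond order of 0.42 at the transition state, along with an H5-C5 bond order of 0.46 and a C9-H9 bond order of 0.45. Around the ring, the same structure has a C5-C6 bond order of 1.21, a C3-C9 bond order of 1.23 and a C6-C3 bond order of 1.54.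

You can also follow the two departing hydrogens by their charges. The starting ring has H5 with a charge of 0.13 e at the reactant end of the path and H9 with a charge of 0.13 e. The saddle point has H5 with a charge of 0.00 e at the transition state and H9 with a charge of 0.01 e.

Now put those bond orders on a common scale. H5-H9 has covered 43% of the way to its product bond order. H5-C5 has covered 50% of the way to its product bond order, and C9-H9 has covered 51% of the way to its product bond order. At the transition state, C9-H9 and H5-C5 are about equally far along, and along the path C9-H9 and H5-C5 change together. The three forming and breaking bonds have made 48% of their change in bond order on average at the transition state. The step carries a synchronicity of 0.94 at the transition state. Along the path the bonds change in one stage. The blind forecast that the transition state would be central holds: this is a central transition state.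

That leaves your second question, the one about energy. Energies are given in free energy (low modes after Grimme, 1 atm) at ωB97M-V/def2-TZVP//B3LYP-D3(BJ)/def2-SVP in the gas phase, unless something else is named, and a barrier is counted from the minimum at the reactant end of the path. Comparing the ring with its products gives a reaction energy in free energy (low modes after Grimme, 1 atm) between the minima at the two ends of the path at ωB97M-V/def2-TZVP//B3LYP-D3(BJ)/def2-SVP in the gas phase that comes to 5.7 kcal/mol. The surrounding medium comes next. Going from the gas phase to the SMD (solvation model based on density) continuum model of acetonitrile at B3LYP-D3(BJ)/def2-SVP, in electronic energy, moves the barrier, counted from the reactant at its lowest located minimum, by 0.5 kcal/mol, which counts as about the same. Going from the gas phase to the SMD (solvation model based on density) continuum model of toluene at B3LYP-D3(BJ)/def2-SVP, in electronic energy, moves the barrier, counted from the reactant at its lowest located minimum, by 0.4 kcal/mol, which counts as about the same. Finally we reach the height itself, followed across the methods. The barrier in free energy (low modes after Grimme, 1 atm) above the minimum at the reactant end of the path in the gas phase, always with the saddle point and the minima on both sides as optimised at B3LYP-D3(BJ)/def2-SVP, comes to 47.8 kcal/mol at B3LYP-D3(BJ)/def2-SVP, 52.4 kcal/mol at B3LYP/6-31G(d), 51.2 kcal/mol at B3LYP-D3(BJ)/6-31G(d), 49.6 kcal/mol at B3LYP-D3(BJ)/def2-TZVP and 50.7 kcal/mol at ωB97M-V/def2-TZVP. The blind forecast of 50.0 kcal/mol for the barrier in free energy (low modes after Grimme, 1 atm) above the minimum at the reactant end of the path at ωB97M-V/def2-TZVP//B3LYP-D3(BJ)/def2-SVP in the gas phase came out 0.7 kcal/mol too low, which counts as a hit.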